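The question is how the step `C1C[C:4]([CH3:1])=[C:8]([N-:3][N+:10]#[C:6]C2CC2)C1>>C1C[C:4](=[CH2:1])/[C:8](=[N:3]\[N:10]=[CH:6]\C2CC2)C1` runs: which bonds change, what its transition state looks like and how high its barrier is.

C1 is a methyl carbon on the ring carbon C4, and C4 is double-bonded to C8, the ring carbon that bears N3. The formal negative charge sits on N3 and the formal positive charge on its neighbour N10, which is triple-bonded to C6. C6 carries a cyclopropyl group and, as drawn, no hydrogen. The carbocycle that holds the double bond has five members. H1 stands on C1 in the reactant and on C6 in the product: H1-C6 forms and H1-C1 breaks. The skeleton between these two carbons is redrawn as well. C1-C4 rises to a double bond, C4-C8 drops to a single bond, and C8-N3 rises to a double bond. N10-C6, triple in the reactant, is double in the product, and both formal charges are gone.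

As drawn, from left to right, this step is a [1,6] shift of hydrogen from a methyl group, cis to the dipole on the far carbon of the vinyl group, to the nitrile carbon of an N-vinyl nitrile imine, giving an azine. This shift is one of two rival steps of this nitrile imine, and this calculation does not show it to beat the other, ring closure to a 4H-pyrazole.

Throughout, by bond order is meant the Wiberg bond order in the IAO basis, by charge the IAO charge, at B3LYP-D3(BJ)/def2-SVP. How long are the two bonds to H1 at the transition state, and how far has each come? What charge does the moving hydrogen carry? Where between reactant and product does the transition state lie?

The saddle point shows lengths of 1.37 Å for H1-C6 and 1.36 Å for H1-C1 at the transition state. The end structures of the path have an H1-C1 distance of 1.11 Å at the reactant end of the path and an H1-C6 distance of 1.10 Å at the product end of the path. In bond orders, the saddle point has a bond order of 0.44 for H1-C6 at the transition state and a bond order of 0.48 for H1-C1. H1-C6 has covered 48% of the way to its product bond order, and H1-C1 has covered 50% of the way to its product bond order. H1-C1 and H1-C6 are about equally far along at the transition state.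

The moving hydrogen has 0.13 e on H1 at the reactant end of the path and 0.12 e on H1 at the transition state. Of the two carbons that exchange it, C1 has -0.39 e on C1 at the reactant end of the path and -0.34 e on C1 at the transition state, and C6 has -0.03 e on C6 at the reactant end of the path and 0.00 e on C6 at the transition state.

The chain between those carbons takes part in the same saddle point, with a bond order of 1.29 for C1-C4 and a bond order of 1.31 for C8-N3. Its remaining bonds show a bond order of 1.45 for C4-C8, a bond order of 1.91 for N10-C6 and a bond order of 1.36 for N3-N10. On average the two forming and breaking bonds stand at 49% of their change in bond order. This is a central transition state, and along the path the bonds change in one stage.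

How high is the climb to this point? Unless something else is named, barriers are counted from the reactant at its lowest located minimum and given in electronic energy, in the gas phase, at ωB97M-V/def2-TZVP//B3LYP-D3(BJ)/def2-SVP. The calculation gives a 27.3 kcal/mol barrier above the reactant at its lowest located minimum, in electronic energy at ωB97M-V/def2-TZVP//B3LYP-D3(BJ)/def2-SVP in the gas phase.

Where does the step end? For the whole step the calculation has a -25.7 kcal/mol reaction energy between the reactant and the product, each at its lowest located minimum, in electronic energy at ωB97M-V/def2-TZVP//B3LYP-D3(BJ)/def2-SVP in the gas phase.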